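`CC(C)(C)OC(=O)[CH:1]=[N+:5]=[N-:8].Br[C:3]#[CH:6]`

C1 in `CC(C)(C)OC(=O)[CH:1]=[N+:5]=[N-:8]` carries one hydrogen and the carbonyl carbon of a tert-butyl ester group, and a double bond joins it to N5. N5 bears a formal positive charge and is doubly bonded in turn to N8, the end of the diazo group, which bears a formal negative charge. In `Br[C:3]#[CH:6]` a triple bond joins C3, which carries bromine, to C6, which carries one hydrogen.

What do these two molecules make? The drawn product is `CC(C)(C)OC(=O)[C@H:1]1[N:5]=[N:8][CH:6]=[C:3]1Br`, and it holds a ring of five atoms: C1, N5, N8, C6 and C3. The ring closes through C1-C3 and N8-C6, the two new bonds, and both belong to the same step.

Which end of the triple bond meets which end of the diazo group? C3, the carbon with the bromine, bonds to C1, and C6 bonds to N8. So the carbon bearing bromine stands right beside the carbon bearing the ester group, and the ring's other carbon stands beside a nitrogen.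

What becomes of the bonds already there? C1-N5 drops to a single bond, and C3-C6 drops to a double bond. N5-N8 is drawn as a double bond on both sides of the arrow, and neither nitrogen bears a formal charge in the product. C1 ends with four single bonds, to its hydrogen, the ester carbon, N5 and C3, and the product is drawn with one configuration at that centre.

Does anything leave? Nothing does: every atom of both molecules appears in the product, and both nitrogens of the diazo group stay in the ring. The ester group and the bromine are carried through as drawn.

Energies are electronic, at B3LYP-D3(BJ)/def2-SVP; the barrier is counted from the complex of the two partners; each number in a solvent rests on single points at the gas-phase geometries and is set against the gas phase; 0.5 kcal/mol or less counts as about the same. At the saddle point the reacting atoms C1, N5, N8, C6 and C3 form a ring of five atoms, and the ester carbonyl group is s-cis to the C1-N5 bond. For this step the calculation finds a barrier of 19.8 kcal/mol in the gas phase.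

In the conductor-like model acetonitrile raises the barrier by 0.4 kcal/mol and toluene raises it by 0.2 kcal/mol: both count as about the same as in the gas phase. In SMD acetonitrile lowers the barrier by 0.4 kcal/mol and toluene lowers it by 0.3 kcal/mol: both count as about the same as in the gas phase. For acetonitrile SMD leaves the barrier 0.8 kcal/mol below the conductor-like model's, the larger of the two gaps between the models.

By charge is meant the IAO charge. The labelled atoms are the diazo carbon C1, its two nitrogens N5 and N8, and the alkyne carbons C3 and C6: C1-C3 and N8-C6 form, C1-N5 drops to a single bond, C3-C6 drops to a double bond, and N5-N8 is drawn double on both sides. The labelled atoms bear 0.20 e less charge, whatever its sign, at the transition state than at the reactant end of the path. Take 100 steps computed alike whose labelled atoms bear over 0.10 e less charge, signs aside, at the transition state: acetonitrile in the conductor-like model lowers the barrier in 31 of them, leaves it about the same in 38 and raises it in 31; this step is among the 38 with about the same barrier; in SMD acetonitrile leaves this step's barrier about the same.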